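`COC(=O)[c:6]1[n:9][n:10][cH:4][n:1][n:8]1.FC(F)(F)[C:5]#[CH:3]`

Two bonds have to be made, C6-C5 and C4-C3, and you can read both off the reaction as drawn: `COC(=O)[c:6]1[n:9][n:10][cH:4][n:1][n:8]1.FC(F)(F)[C:5]#[CH:3]>>COC(=O)[C@:6]12[N:9]=[N:10][C@H:4]([N:1]=[N:8]1)[CH:3]=[C:5]2C(F)(F)F`. The step drawn here, read from left to right, is a Diels-Alder reaction of an azine with an alkyne. What do you have on the left? One molecule is `COC(=O)[c:6]1[n:9][n:10][cH:4][n:1][n:8]1`, a six-membered ring of four nitrogens and two carbons, running C6, N9, N10, C4, N1, N8 and back to C6. C6 carries a methyl ester group, and C4 carries a hydrogen. The other molecule is `[CH:3]#[C:5]C(F)(F)F`, an alkyne with the triple bond C5-C3: C5 bears the trifluoromethyl group, and C3 bears a hydrogen. What do you have on the right? You have one molecule, `COC(=O)[C@:6]12[N:8]=[N:1][C@H:4]([CH:3]=[C:5]1C(F)(F)F)[N:10]=[N:9]2`, a bicycle with C6 and C4 as its bridgeheads, joined by three bridges of two atoms each: N9 and N10, N8 and N1, C3 and C5. Which ends meet? The new bond C6-C5 joins the ester-bearing carbon to the trifluoromethyl-bearing carbon, and the new bond C4-C3 joins the two carbons that carry hydrogen. Now look at the bonds that are there from the start. C6-N8, C6-N9, N1-C4 and N10-C4 are ring bonds of the left side, and each drops to a single bond. N8-N1 and N9-N10 each rise to a double bond. C5-C3 is a double bond on the product side. Where does that leave the reacting atoms? C6 has four neighbours: the ester carbon, N8, N9 and C5. C4 has its hydrogen, N1, N10 and C3. The two levels differ in how the energy is computed, not in the structures: the geometries are those of B3LYP-D3(BJ)/def2-SVP; reaction energies are differences between the separate, relaxed molecules of the two sides; the energies are electronic, in the gas phase. From B3LYP/def2-SVP to B3LYP-D3(BJ)/def2-SVP this step's reaction energy goes from -37.8 kcal/mol to -46.7 kcal/mol, a shift of -8.9 kcal/mol. In this class, with 182 steps counted, the median shift is -8.8 kcal/mol and eight of ten fall between -11.0 kcal/mol and -6.9 kcal/mol; this step, one of those counted, lies inside that span. For a further step in this class, the estimate of the reaction energy at B3LYP-D3(BJ)/def2-SVP is the value at B3LYP/def2-SVP less 8.8 kcal/mol, allowing 2.2 kcal/mol (how far that span reaches from its median); the margin is on the shift between the two levels alone, not on how accurate either level is. This step by the rule: -37.8 kcal/mol less 8.8 kcal/mol comes to -46.6 kcal/mol; the calculation at B3LYP-D3(BJ)/def2-SVP has -46.7 kcal/mol; the two values lie 0.1 kcal/mol apart, inside the margin; the rule aside, 8.9 kcal/mol separates the value at B3LYP/def2-SVP from the value at B3LYP-D3(BJ)/def2-SVP.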